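The structures as drawn are `O=C1CC[N+:5](=[CH2:6])[N-:7]1.C1CC1[C:9]#[CH:4]>>O=C1CC[N:5]2[CH2:6][CH:4]=[C:9](C3CC3)[N:7]12`. As drawn, from left to right, this step is a 1,3-dipolar cycloaddition of an azomethine imine to an alkyne. In the azomethine imine `O=C1CC[N+:5](=[CH2:6])[N-:7]1`, N5 and N7 are neighbours in a five-membered ring that also holds two methylene groups and a carbonyl carbon. N5 bears the formal positive charge, and a double bond joins it to the exocyclic methylene carbon C6. N7 bears the formal negative charge, and the carbonyl group sits directly on it. In the alkyne `C1CC1[C:9]#[CH:4]`, C4 is the terminal carbon and bears one hydrogen, while C9 bears a cyclopropyl group. Two bonds form: C6-C4 joins the methylene carbon to the terminal alkyne carbon, and N7-C9 joins the negatively charged nitrogen to the carbon bearing the cyclopropyl group. C6-N5 drops to a single bond. C4-C9 is drawn triple in the alkyne and double in the product. The product `O=C1CC[N:5]2[CH2:6][CH:4]=[C:9](C3CC3)[N:7]12` has no formal charges and is bicyclic, with N5 and N7 shared by two five-membered rings. The new ring runs through N5, C6, C4, C9 and N7. All barriers rest on electronic energies from B3LYP-D3(BJ)/def2-SVP; the zero of every barrier is the separated molecules; a solvent model enters by single points alone, on the geometries optimised in the gas phase. This step's barrier stands at 3.4 kcal/mol in the gas phase and at 9.0 kcal/mol in a conductor-like polarizable continuum model of acetonitrile: the change of medium shifts the barrier by +5.6 kcal/mol. Among the steps counted for the class, 187 in all, the barrier shifts by a median of +3.1 kcal/mol, in eight of ten steps by +1.7 kcal/mol to +5.7 kcal/mol; this step is one of the counted; it lies within that span. As for a further step of this class, the class's rule gives that step's barrier in the conductor-like model of acetonitrile as the one in the gas phase plus 3.1 kcal/mol, the margin being 2.6 kcal/mol, the span's greatest distance from the median; no error of a continuum model is in that margin, only the spread of the shift; the margin of this class is larger than half of its median shift (2.6 kcal/mol against 3.1 kcal/mol): in eight of ten counted steps the barrier shifts the same way, by +1.7 kcal/mol at one end and +5.7 kcal/mol at the other. Carried out on this step, the rule gives 3.4 kcal/mol plus 3.1 kcal/mol, that is 6.5 kcal/mol, beside 9.0 kcal/mol computed in the conductor-like model of acetonitrile; the two lie 2.5 kcal/mol apart, inside the margin; had nothing been added, 5.6 kcal/mol would lie between the two.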